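You start from the drawing: `C1CC([C:9]#[C:8][CH2:7][O:2][CH:6]=[CH2:3])C1>>C1CC([C:9]([CH2:3][CH:6]=[O:2])=[C:8]=[CH2:7])C1`. As drawn, from left to right, this step is a propargyl Claisen-type [3,3]-sigmatropic rearrangement to an allene. Which bonds have to be made and broken? C3-C9 forms, and O2-C7 breaks. What do you have on the left? An ether: O2 links C6 to C7, and C7 is a methylene carbon. C6 carries one hydrogen and a double bond to C3, the methylene end of a vinyl group. From C7 you step to C8, and C8 and C9 are the two carbons of a triple bond. C9 bears a cyclobutyl ring, a ring of four carbons, and has no hydrogen. And on the right? An aldehyde and an allene in one molecule. C6-O2 rises to a double bond and C3-C6 drops to a single bond, which leaves C6 as the aldehyde carbon, with its one hydrogen. C3 is now a methylene link between C6 and C9. The allene runs from C7 through C8 to C9: C7-C8 rises to a double bond, and C8-C9 drops from a triple to a double bond. C7 is the methylene end of the allene, and at its other end C9 carries C3 and the cyclobutyl ring. The geometries come from B3LYP-D3(BJ)/def2-SVP and stay the same at both levels; all energies are electronic energies in the gas phase; a reaction energy is the difference between the reactant and the product, each at its lowest located minimum. From M06-2X/def2-TZVP to ωB97M-V/def2-TZVP this step's reaction energy goes from -16.9 kcal/mol to -20.2 kcal/mol: a shift of -3.3 kcal/mol. Over 197 counted steps of this class, the shift has a median of -3.1 kcal/mol, eight of ten from -3.8 kcal/mol to -2.7 kcal/mol; this step, one of those counted, lies inside that span. Given a further step of the class, the estimate of the reaction energy at ωB97M-V/def2-TZVP is the value at M06-2X/def2-TZVP less 3.1 kcal/mol, allowing 0.7 kcal/mol (how far that span reaches from its median); the margin tells how well the one level can stand in for the other in this class, not how accurate either is. Worked on this step, -16.9 kcal/mol less 3.1 kcal/mol makes -20.0 kcal/mol; the value computed at ωB97M-V/def2-TZVP is -20.2 kcal/mol; the difference, 0.2 kcal/mol, is inside the margin.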